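`C[C:5](C)=[O+:6][O-:4].COC(=O)CC1([SH:7])CC1`

Two methyl groups sit on C5 of the carbonyl oxide `C[C:5](C)=[O+:6][O-:4]`; C5 carries no hydrogen and is doubly bonded to O6, which bears the positive charge and is joined to O4, which bears the negative charge. In the thiol `COC(=O)CC1([SH:7])CC1`, S7 carries H7 and stands on a ring carbon that also bears a methylene group, and that methylene group leads to a methyl ester. The ring of the thiol has three members. On the other side stands a single product, `COC(=O)CC1([S:7][C:5](C)(C)[O:6][OH:4])CC1`.

As drawn, from left to right, this step is an addition of the S-H bond of a single thiol molecule across a carbonyl oxide, computed in the gas phase.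

Which bonds are new on the product side? C5-S7 forms, and it links the sulfur of the thiol to the carbon with the two methyl groups. O4-H7 forms at the terminal oxygen.

Which bond is gone? S7-H7 breaks, and H7 passes from S7 to O4.

What becomes of the double bond at C5? C5-O6 drops to a single bond, and the drawn product has no formal charge on O6 or O4.

What surrounds the reacting atoms in the product? C5 now bears four groups: its two methyl groups, S7 and O6. S7 has two carbon neighbours, C5 and the ring carbon, and O4 ends the chain with the former H7 on it.

Reaction energies are differences between the separate, relaxed molecules of the two sides; the energies are electronic, in the gas phase; the two levels differ in how the energy is computed, not in the structures: the geometries are those of B3LYP-D3(BJ)/def2-SVP.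

For this step the calculation gives a reaction energy of -40.7 kcal/mol at B3LYP-D3(BJ)/def2-SVP and of -32.5 kcal/mol at B3LYP-D3(BJ)/def2-TZVP: a shift of +8.2 kcal/mol.

In this class, with 92 steps counted, shifts run from +5.2 kcal/mol to +7.4 kcal/mol in eight cases of ten, with a median of +6.0 kcal/mol; this step is among those counted and lies over that span.

As to a further step of the class, the class's rule gives that step's reaction energy at B3LYP-D3(BJ)/def2-TZVP as the one at B3LYP-D3(BJ)/def2-SVP plus 6.0 kcal/mol, usually to within 1.4 kcal/mol, that span's farthest reach from its median; what the margin covers is the shift's spread among the counted steps, not the error of either level.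

This step by the rule: -40.7 kcal/mol plus 6.0 kcal/mol comes to -34.7 kcal/mol; the value computed at B3LYP-D3(BJ)/def2-TZVP is -32.5 kcal/mol; the two values lie 2.2 kcal/mol apart, outside the margin; if the 6.0 kcal/mol is left out, the gap comes to 8.2 kcal/mol.

How often such an estimate holds was counted on some computed cases of the class; for further cases it may hold less often.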